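`C1CC1/[N:7]=[CH:1]/[CH:5]=[N+:9]=[N-:4]`

Note to self, starting with what sits on the reacting atoms: a cyclopropyl group is on the imine nitrogen N7, C1 and C5 carry one hydrogen each, and N4 is the bare end of the diazo group. The step as drawn: `C1CC1/[N:7]=[CH:1]/[CH:5]=[N+:9]=[N-:4]>>C1CC1[n:7]1[n:4][n:9][cH:5][cH:1]1`. As drawn, from left to right, this step is a ring closure of an alpha-diazoimine to a 1,2,3-triazole. The left side is one open-chain molecule, with N7 double-bonded to C1, and C5 as the carbon of the diazo group. Formal charges appear there as drawn: plus on N9, minus on N4. The right side is also one molecule, with a five-membered ring made of N7, N4, N9, C5 and C1, and it carries no formal charges. N7-N4 is the new bond, and it closes the ring. No bond is drawn as lost outright; the changes elsewhere are changes of drawn order. N7-C1 drops to a single bond. C1-C5 rises to a double bond. The carbon-nitrogen double bond of the diazo group is drawn single on the right. The level is B3LYP-D3(BJ)/def2-SVP in the gas phase, for geometries and harmonic frequencies too; throughout this class one molecule becomes another; both reaction energies are differences between the reactant and the product, each at its lowest located minimum, product side less reactant side; each species counts as an ideal gas at 1 atm, 298.15 K. This step has an electronic reaction energy of -19.2 kcal/mol; in free energy it stands at -16.0 kcal/mol: a correction of +3.2 kcal/mol. The entropy term alone comes to +1.6 kcal/mol: as many molecules leave as entered, and what changes is mostly vibration; beside the entropy term stands +1.6 kcal/mol of zero-point energy and thermal enthalpy. Over all 14,077 computed steps in which one molecule becomes another, whatever their class, none larger than 26 non-hydrogen atoms, the median correction is 0.0 kcal/mol, four in five from -1.7 kcal/mol to +2.8 kcal/mol; so a step of no known class is estimated by its electronic reaction energy unchanged, with 2.8 kcal/mol as the margin. Counting this class alone, 92 steps give a median correction of +3.1 kcal/mol, four in five between +2.3 kcal/mol and +3.7 kcal/mol; the step told here stands inside that range. The reaction energy in free energy of a further step of this class is estimated by its electronic reaction energy plus 3.1 kcal/mol, the margin being 0.8 kcal/mol (how far that range reaches from its median); the two margins come from how far the corrections scatter; the error of the level itself is in neither. Here the rule by the count of molecules leaves -19.2 kcal/mol as it stands, and the calculation gives -16.0 kcal/mol: a gap of 3.2 kcal/mol, outside that rule's margin of 2.8 kcal/mol. With the class known, -19.2 kcal/mol plus 3.1 kcal/mol comes to -16.1 kcal/mol, which leaves 0.1 kcal/mol to the computed -16.0 kcal/mol, inside the class's margin of 0.8 kcal/mol; of the two the class's rule lands nearer.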